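`Clc1ccccc1[C:3]#[N+:6][O-:4].CS[CH:7]=[CH2:5]>>CS[C@H:7]1[O:4][N:6]=[C:3](c2ccccc2Cl)[CH2:5]1`

`CC[C:3]#[N+:6][O-:4].CS[CH:7]=[CH2:5]>>CC[C:3]1=[N:6][O:4][C@@H:7](SC)[CH2:5]1`

Taken from left to right as drawn, the one reaction is a 1,3-dipolar cycloaddition of a nitrile oxide to an alkene and so is the other.

One group is swapped between the two structures: C3 bears a 2-chlorophenyl ring in the 2-chlorophenyl member and an ethyl chain in the ethyl member. On the left-hand side of each reaction stand two molecules. One is the nitrile oxide, a chain of three atoms in which C3 is triple-bonded to N6 and N6 is bonded to O4, with a formal plus charge on N6 and a formal minus charge on O4. The other, in both members, is the alkene, with a C5-C7 double bond and a methylthio group on C7. On the right-hand side stands one molecule, a five-membered ring of C3, N6, O4, C7 and C5. Two bonds form, C3-C5 and O4-C7. C5-C7 drops to a single bond, C3-N6 drops to a double bond, and the formal charges on N6 and O4 are gone. On both sides the swapped group sits directly on C3, an atom whose bonds change. The chlorine of the 2-chlorophenyl member sits on the ring carbon next to the one attached to C3, three bonds away from C3.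

Which member has the lower, that is the more negative, reaction energy is said only for differences above 1.0 kcal/mol; at neither level is a structure relaxed again: reactants and products stand as optimised at B3LYP-D3(BJ)/def2-SVP; a reaction energy is, for both members, the difference between the separate, relaxed molecules of the two sides, left-hand side subtracted from right-hand side; what is compared throughout is the electronic reaction energy in the gas phase. Taken at B3LYP/def2-SVP, the reaction energy is -36.4 kcal/mol in the 2-chlorophenyl member's case and -38.4 kcal/mol in the ethyl member's; the difference comes to 2.0 kcal/mol, and the lower value belongs to the ethyl member. The reaction energies at B3LYP-D3(BJ)/def2-SVP are -43.7 kcal/mol (the 2-chlorophenyl member) and -44.6 kcal/mol (the ethyl member); the two differ by 0.9 kcal/mol: too close to call. The ethyl member's reaction energy less the 2-chlorophenyl member's equals the energy of an exchange on paper, in which the ethyl member's reaction runs forwards and the 2-chlorophenyl member's backwards. Between B3LYP/def2-SVP and B3LYP-D3(BJ)/def2-SVP the shifts in reaction energy are -7.3 kcal/mol for the 2-chlorophenyl member, -6.2 kcal/mol for the ethyl member; the difference reads -2.0 kcal/mol at B3LYP/def2-SVP and -0.9 kcal/mol at B3LYP-D3(BJ)/def2-SVP and so changes by 1.1 kcal/mol. In this class, where 865 pairs of 961 reactions are counted, a reaction energy shifts by 7.4 kcal/mol in the median, a difference by 0.6 kcal/mol (sizes only); eight in ten differences change by 1.3 kcal/mol at most; a lower member is named at B3LYP/def2-SVP in 597 pairs; at B3LYP-D3(BJ)/def2-SVP that member stays lower in 528, gives way in 8, and the call is too close in 61; this pair is part of that count. If the pair is a new one of this class, the difference at B3LYP/def2-SVP serves as the estimate at B3LYP-D3(BJ)/def2-SVP, to within 1.3 kcal/mol eight times out of ten; in 528 of the 597 ranked pairs the lower member stays the same; single reaction energies are shifted at least twice as much, 7.4 kcal/mol against 0.6 kcal/mol in the median; the 1.3 kcal/mol reflects how the differences scatter, not how accurate either level is. This pair: a change of 1.1 kcal/mol in the difference, within the 1.3 kcal/mol that covers eight pairs in ten; at B3LYP/def2-SVP the lower reaction energy belongs to the ethyl member; at B3LYP-D3(BJ)/def2-SVP the call is too close.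

How often such an estimate holds was counted on some computed cases of the class; for further cases it may hold less often.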